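The reaction as drawn, `N#CC[C:2]1=[CH:5][CH2:9][C:6](=O)[O:1][C@@H:7]1c1ccccc1>>N#CC/[C:2]([CH:5]=[CH2:9])=[CH:7]/c1ccccc1.O=[C:6]=[O:1]`, puts a phenyl group on C7, a cyanomethyl group on the neighbouring C2, and a carbonyl oxygen on C6.

The step drawn here, read from left to right, is a retro-hetero-Diels-Alder loss of carbon dioxide from a 3,6-dihydro-2-pyranone to a diene.

The reactant is one molecule, a cyclic ester whose six-membered ring holds five carbons and one oxygen. Read round the ring, O1 is joined to the carbonyl carbon C6, C6 to the methylene carbon C9, C9 to C5, C5 by a double bond to C2, C2 to C7, and C7 back to O1. C5 carries one hydrogen and no other group, and C2 carries no hydrogen. The cyano group stands at the end of the cyanomethyl group, one carbon away from C2. C7 carries one hydrogen beside its phenyl group and is the stereocentre of the reactant. C6 is bonded to C9 and to two oxygens, O1 and the carbonyl oxygen.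

The product side holds two molecules. One is carbon dioxide, made up of C6, O1 and the carbonyl oxygen. The other is an open-chain diene with the four-carbon backbone C9, C5, C2, C7, ending in a methylene group at C9 and bearing the cyanomethyl group on C2 and the phenyl group on C7. The bonds that are gone are C9-C6 and C7-O1. C9-C5 rises to a double bond, C2-C7 rises to a double bond, and O1-C6 rises to a double bond. C5-C2 drops to a single bond.

Both levels are run on one set of geometries, from B3LYP-D3(BJ)/def2-SVP; all energies are electronic energies in the gas phase; a reaction energy is the difference between the separate, relaxed molecules of the two sides.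

The reaction energy of this step is -4.4 kcal/mol at B3LYP/def2-SVP, 1.5 kcal/mol at B3LYP-D3(BJ)/def2-SVP, a shift of +5.9 kcal/mol; the two levels give the reaction energy opposite signs.

Within the class, over 492 counted steps, shifts run from +3.6 kcal/mol to +5.9 kcal/mol in eight cases of ten, with a median of +4.3 kcal/mol; among those counted, this step lies at the upper end of that span.

Given a further step of the class, add 4.3 kcal/mol to the value at B3LYP/def2-SVP, and the result estimates that step's reaction energy at B3LYP-D3(BJ)/def2-SVP, with a margin of 1.6 kcal/mol, as far as that span reaches from the median; that margin is on the change of level alone.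

For this step the rule yields -4.4 kcal/mol plus 4.3 kcal/mol, that is -0.1 kcal/mol; at B3LYP-D3(BJ)/def2-SVP the calculation gives 1.5 kcal/mol, a gap of 1.6 kcal/mol, inside the margin.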